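Two bonds have to be made in `Br[C:5]#[N+:9][O-:8].CC[C:3](C(F)(F)F)=[O:2]>>CC[C@@:3]1(C(F)(F)F)[O:8][N:9]=[C:5](Br)[O:2]1`: C5-O2 and O8-C3. We see no bond drawn as breaking outright, but O2-C3 drops to a single bond and C5-N9 goes from triple to double. O8 carries the formal negative charge and N9 the formal positive one; on the product side, `CC[C@@:3]1(C(F)(F)F)[O:8][N:9]=[C:5](Br)[O:2]1`, both charges are gone. C3 carries the ethyl group and the trifluoromethyl group, C5 carries the bromine, and the new ring runs C3, O8, N9, C5, O2, five atoms in all. The step drawn here, read from left to right, is a 1,3-dipolar cycloaddition of a nitrile oxide to a carbonyl group.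

We take the saddle point and the minima on both sides as optimised at B3LYP-D3(BJ)/def2-SVP, and every other level is a single point on those structures. At the saddle point the reacting atoms form a ring of five atoms. Two questions stand on the board. How high does that saddle point lie above the separated molecules, and how far does the number differ from level to level? Unless something else is named, an energy here is an electronic energy at B3LYP-D3(BJ)/def2-SVP in the gas phase and a barrier is counted from the separated molecules. Keeping the structures of the saddle point and of the minima on both sides as B3LYP-D3(BJ)/def2-SVP gave them, the barrier in electronic energy above the separated molecules in the gas phase is 5.8 kcal/mol at B3LYP-D3(BJ)/def2-SVP, 3.5 kcal/mol at B3LYP-D3(BJ)/6-31G(d), 8.7 kcal/mol at B3LYP-D3(BJ)/def2-TZVP, 11.5 kcal/mol at M06-2X/def2-TZVP, 9.7 kcal/mol at ωB97X-D/def2-SVP and 12.9 kcal/mol at ωB97X-D/def2-TZVP.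

And how far apart do the two sides of the step lie? The step comes with a -38.8 kcal/mol reaction energy in electronic energy between the separate, relaxed molecules of the two sides at B3LYP-D3(BJ)/def2-SVP in the gas phase. The single points then give a -44.2 kcal/mol reaction energy in electronic energy between the separate, relaxed molecules of the two sides at B3LYP-D3(BJ)/6-31G(d)//B3LYP-D3(BJ)/def2-SVP in the gas phase and a -34.9 kcal/mol reaction energy in electronic energy between the separate, relaxed molecules of the two sides at B3LYP-D3(BJ)/def2-TZVP//B3LYP-D3(BJ)/def2-SVP in the gas phase. Next come a -44.2 kcal/mol reaction energy in electronic energy between the separate, relaxed molecules of the two sides at M06-2X/def2-TZVP//B3LYP-D3(BJ)/def2-SVP in the gas phase and a -43.3 kcal/mol reaction energy in electronic energy between the separate, relaxed molecules of the two sides at ωB97X-D/def2-SVP//B3LYP-D3(BJ)/def2-SVP in the gas phase. The series closes with a -39.6 kcal/mol reaction energy in electronic energy between the separate, relaxed molecules of the two sides at ωB97X-D/def2-TZVP//B3LYP-D3(BJ)/def2-SVP in the gas phase.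

Now we set each single point beside the geometry's own level, in the same order. For the first, set against B3LYP-D3(BJ)/def2-SVP, B3LYP-D3(BJ)/6-31G(d)//B3LYP-D3(BJ)/def2-SVP lowers the barrier, counted from the separated molecules, by 2.3 kcal/mol; both barriers are in electronic energy in the gas phase. For the second, set against B3LYP-D3(BJ)/def2-SVP, B3LYP-D3(BJ)/def2-TZVP//B3LYP-D3(BJ)/def2-SVP raises the barrier, counted from the separated molecules, by 2.9 kcal/mol; both barriers are in electronic energy in the gas phase. For the third, set against B3LYP-D3(BJ)/def2-SVP, M06-2X/def2-TZVP//B3LYP-D3(BJ)/def2-SVP raises the barrier, counted from the separated molecules, by 5.7 kcal/mol; both barriers are in electronic energy in the gas phase. For the fourth, set against B3LYP-D3(BJ)/def2-SVP, ωB97X-D/def2-SVP//B3LYP-D3(BJ)/def2-SVP raises the barrier, counted from the separated molecules, by 3.9 kcal/mol; both barriers are in electronic energy in the gas phase. For the fifth, set against B3LYP-D3(BJ)/def2-SVP, ωB97X-D/def2-TZVP//B3LYP-D3(BJ)/def2-SVP raises the barrier, counted from the separated molecules, by 7.1 kcal/mol; both barriers are in electronic energy in the gas phase.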